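How high is the barrier of the step below, and how does that number change with the kind of energy, the level of theory and the medium?

In the step `COC[NH2+:6][BH3-:9].C/[CH:5]=[N:3]/C>>COC[NH:6][BH2:9].C[CH2:5][NH:3]C`, N6 bears H6, a second hydrogen, a methoxymethyl group and boron B9, with a formal positive charge on N6 and a formal negative charge on B9. B9 bears H9 and two further hydrogens. In the imine, C5 bears a methyl group and one hydrogen, and N3 bears a methyl group. As drawn, from left to right, this step is a transfer of two hydrogens from an amine borane to an imine. H6-N3 and H9-C5 form, H6-N6 and B9-H9 break, and C5-N3 drops to a single bond.

The forecaster reasoned that the hydrogen on B9 would seek the imine carbon C5, and that the hydrogen on N6 would seek the imine nitrogen N3. It reasoned that the two transfers would reinforce one another. The forecaster argued that the transition state should be charge-balanced, and that this should hold the barrier down. It thought the methoxymethyl group should loosen H6-N6 slightly. The methyl groups of the imine should raise the barrier somewhat. The forecaster reasoned that saturating the imine double bond would release energy, and that forming the boron-nitrogen product would cost some of it. It concluded that the net change should be clearly downhill, but not enormously so.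

Energies now enter. Barriers are counted from the separated molecules; unless something else is named they are given in electronic energy, in the gas phase, at ωB97M-V/def2-TZVP//B3LYP-D3(BJ)/def2-SVP. The saddle point stands at a barrier of 14.2 kcal/mol in electronic energy above the separated molecules at ωB97M-V/def2-TZVP//B3LYP-D3(BJ)/def2-SVP in the gas phase. The blind forecast of 23.0 kcal/mol for the barrier in electronic energy above the separated molecules at ωB97M-V/def2-TZVP//B3LYP-D3(BJ)/def2-SVP in the gas phase lies 8.8 kcal/mol over the calculated value.

The next kind of energy carries the zero-point term, and there the climb comes out as a barrier of 12.7 kcal/mol in electronic energy with zero-point energy above the separated molecules at ωB97M-V/def2-TZVP//B3LYP-D3(BJ)/def2-SVP in the gas phase. The enthalpy gives a barrier of 11.9 kcal/mol in enthalpy above the separated molecules at ωB97M-V/def2-TZVP//B3LYP-D3(BJ)/def2-SVP in the gas phase.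

The free energy of activation is the free-energy difference between the saddle point and the separated molecules at a chosen temperature and standard state, the quantity that enters the rate of the step. The harmonic treatment yields a barrier of 25.2 kcal/mol in free energy (harmonic, 1 atm) above the separated molecules at ωB97M-V/def2-TZVP//B3LYP-D3(BJ)/def2-SVP in the gas phase. Treating the low modes differently yields a barrier of 25.6 kcal/mol in free energy (low modes after Grimme, 1 atm) above the separated molecules at ωB97M-V/def2-TZVP//B3LYP-D3(BJ)/def2-SVP in the gas phase. The other standard state brings a barrier of 23.3 kcal/mol in free energy (harmonic, 1 M) above the separated molecules at ωB97M-V/def2-TZVP//B3LYP-D3(BJ)/def2-SVP in the gas phase. With both changes the calculation has a barrier of 23.7 kcal/mol in free energy (low modes after Grimme, 1 M) above the separated molecules at ωB97M-V/def2-TZVP//B3LYP-D3(BJ)/def2-SVP in the gas phase.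

The level of theory is the next question. On the geometries optimised at B3LYP-D3(BJ)/def2-SVP, the saddle point's and those of the minima on both sides, the barrier in electronic energy above the separated molecules in the gas phase comes to 6.6 kcal/mol at B3LYP-D3(BJ)/def2-SVP, 10.6 kcal/mol at M06-2X/6-31G(d), 4.4 kcal/mol at PBE0-D3(BJ)/def2-SVP, 8.4 kcal/mol at ωB97X-D/def2-SVP and 14.2 kcal/mol at ωB97M-V/def2-TZVP. Set against the level of the geometries, going from B3LYP-D3(BJ)/def2-SVP to M06-2X/6-31G(d)//B3LYP-D3(BJ)/def2-SVP, in electronic energy in the gas phase, raises the barrier, counted from the separated molecules, by 4.0 kcal/mol. Likewise, going from B3LYP-D3(BJ)/def2-SVP to ωB97X-D/def2-SVP//B3LYP-D3(BJ)/def2-SVP, in electronic energy in the gas phase, raises the barrier, counted from the separated molecules, by 1.8 kcal/mol. In the third comparison, going from B3LYP-D3(BJ)/def2-SVP to PBE0-D3(BJ)/def2-SVP//B3LYP-D3(BJ)/def2-SVP, in electronic energy in the gas phase, lowers the barrier, counted from the separated molecules, by 2.2 kcal/mol.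

Continuum models of a solvent come last. Going from the gas phase to a conductor-like polarizable continuum model of acetonitrile at B3LYP-D3(BJ)/def2-SVP, in electronic energy, raises the barrier, counted from the separated molecules, by 7.4 kcal/mol. With the second model of that solvent, going from the gas phase to the SMD (solvation model based on density) continuum model of acetonitrile at B3LYP-D3(BJ)/def2-SVP, in electronic energy, raises the barrier, counted from the separated molecules, by 7.8 kcal/mol. Going from the gas phase to a conductor-like polarizable continuum model of toluene at B3LYP-D3(BJ)/def2-SVP, in electronic energy, raises the barrier, counted from the separated molecules, by 4.2 kcal/mol. Likewise, going from the gas phase to the SMD (solvation model based on density) continuum model of toluene at B3LYP-D3(BJ)/def2-SVP, in electronic energy, raises the barrier, counted from the separated molecules, by 4.0 kcal/mol.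

What remains is where the step leads. The path closes with a reaction energy in electronic energy between the minima at the two ends of the path at ωB97M-V/def2-TZVP//B3LYP-D3(BJ)/def2-SVP in the gas phase that comes to -21.8 kcal/mol. The geometry's method has a reaction energy in electronic energy between the minima at the two ends of the path at B3LYP-D3(BJ)/def2-SVP in the gas phase that comes to -19.9 kcal/mol. The separate molecules give a reaction energy in electronic energy between the separate, relaxed molecules of the two sides at ωB97M-V/def2-TZVP//B3LYP-D3(BJ)/def2-SVP in the gas phase that comes to -26.0 kcal/mol. The blind forecast of -21.0 kcal/mol for the reaction energy in electronic energy between the separate, relaxed molecules of the two sides at ωB97M-V/def2-TZVP//B3LYP-D3(BJ)/def2-SVP in the gas phase lies 5.0 kcal/mol over the calculated value.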